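Which bonds have to be made and which have to change in `Cl[C:3]1=[CH:9][CH:6]=[CH:5]C1.COC(=O)C[CH:2]=[O:7]>>COC(=O)C[C@H:2]1[C@@H:5]2C[C@@:3](Cl)([CH:9]=[CH:6]2)[O:7]1`? C5-C2 forms and C3-O7 forms, joining the aldehyde carbon C2 to C5 and the aldehyde oxygen O7 to the chlorine-bearing C3. C2-O7 drops to a single bond. In the five-membered ring, C5-C6 drops to a single bond, C9-C3 drops to a single bond, and C6-C9 rises to a double bond. As drawn, from left to right, this step is a hetero-Diels-Alder reaction of a diene with a heterodienophile.

You find the saddle point and the minima on both sides optimised at B3LYP-D3(BJ)/def2-SVP in the gas phase. At that saddle point the reacting atoms form a ring of six atoms, and its shape is endo. Every other level you meet today is a single point on those same structures. What do you want to ask? How high is the barrier at each level, and how far does each value lie from the one at the geometry's own level? And what of the reaction energy?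

The setting, unless another is named: electronic energy, B3LYP-D3(BJ)/def2-SVP, the gas phase, with a barrier measured from the separated molecules.

Start at the geometry's own level, where the calculation gives a barrier that comes to 13.1 kcal/mol in electronic energy above the separated molecules at B3LYP-D3(BJ)/def2-SVP in the gas phase. Now change the basis set: one single point carries a barrier that comes to 21.0 kcal/mol in electronic energy above the separated molecules at B3LYP/6-31G(d)//B3LYP-D3(BJ)/def2-SVP in the gas phase. Its partner on that basis set has a barrier that comes to 12.3 kcal/mol in electronic energy above the separated molecules at B3LYP-D3(BJ)/6-31G(d)//B3LYP-D3(BJ)/def2-SVP in the gas phase. On the next basis set, the saddle point has a barrier that comes to 17.3 kcal/mol in electronic energy above the separated molecules at B3LYP-D3(BJ)/def2-TZVP//B3LYP-D3(BJ)/def2-SVP in the gas phase. Then a second functional enters, with a barrier that comes to 10.4 kcal/mol in electronic energy above the separated molecules at PBE0-D3(BJ)/def2-SVP//B3LYP-D3(BJ)/def2-SVP in the gas phase. Its companion on the next basis set carries a barrier that comes to 13.4 kcal/mol in electronic energy above the separated molecules at PBE0-D3(BJ)/def2-TZVP//B3LYP-D3(BJ)/def2-SVP in the gas phase.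

Now the reaction energies, in the same order. The geometry's own level gives a reaction energy of -12.2 kcal/mol in electronic energy between the separate, relaxed molecules of the two sides at B3LYP-D3(BJ)/def2-SVP in the gas phase. The next pair of single points brings a reaction energy of -5.5 kcal/mol in electronic energy between the separate, relaxed molecules of the two sides at B3LYP/6-31G(d)//B3LYP-D3(BJ)/def2-SVP in the gas phase and a reaction energy of -13.3 kcal/mol in electronic energy between the separate, relaxed molecules of the two sides at B3LYP-D3(BJ)/6-31G(d)//B3LYP-D3(BJ)/def2-SVP in the gas phase. Then you have a reaction energy of -5.8 kcal/mol in electronic energy between the separate, relaxed molecules of the two sides at B3LYP-D3(BJ)/def2-TZVP//B3LYP-D3(BJ)/def2-SVP in the gas phase. The second functional closes the series with a reaction energy of -20.4 kcal/mol in electronic energy between the separate, relaxed molecules of the two sides at PBE0-D3(BJ)/def2-SVP//B3LYP-D3(BJ)/def2-SVP in the gas phase and a reaction energy of -15.6 kcal/mol in electronic energy between the separate, relaxed molecules of the two sides at PBE0-D3(BJ)/def2-TZVP//B3LYP-D3(BJ)/def2-SVP in the gas phase.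

Now set each barrier against the geometry's own level. Take the first single point: from B3LYP-D3(BJ)/def2-SVP to B3LYP/6-31G(d)//B3LYP-D3(BJ)/def2-SVP the barrier, counted from the separated molecules, rises by 7.9 kcal/mol; both barriers are in electronic energy in the gas phase. And its partner? From B3LYP-D3(BJ)/def2-SVP to B3LYP-D3(BJ)/6-31G(d)//B3LYP-D3(BJ)/def2-SVP the barrier, counted from the separated molecules, moves by 0.8 kcal/mol: the two values count as about the same; both barriers are in electronic energy in the gas phase. What of the next basis set? From B3LYP-D3(BJ)/def2-SVP to B3LYP-D3(BJ)/def2-TZVP//B3LYP-D3(BJ)/def2-SVP the barrier, counted from the separated molecules, rises by 4.2 kcal/mol; both barriers are in electronic energy in the gas phase. Turn to the second functional: from B3LYP-D3(BJ)/def2-SVP to PBE0-D3(BJ)/def2-SVP//B3LYP-D3(BJ)/def2-SVP the barrier, counted from the separated molecules, falls by 2.7 kcal/mol; both barriers are in electronic energy in the gas phase. And its companion? From B3LYP-D3(BJ)/def2-SVP to PBE0-D3(BJ)/def2-TZVP//B3LYP-D3(BJ)/def2-SVP the barrier, counted from the separated molecules, moves by 0.3 kcal/mol: the two values count as about the same; both barriers are in electronic energy in the gas phase.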